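In the reaction as drawn, `Br[C:3]#[N+:6][O-:9].CC[CH:7]=[S:8]>>CC[C@H:7]1[O:9][N:6]=[C:3](Br)[S:8]1`, a bromine atom sits on C3 of one reactant, and a hydrogen atom and an ethyl group sit on C7 of the other. As drawn, from left to right, this step is a 1,3-dipolar cycloaddition of a nitrile oxide to a thiocarbonyl group. The nitrile oxide `Br[C:3]#[N+:6][O-:9]` is an open chain of bromine, C3, N6 and O9, with C3-N6 drawn as a triple bond, a formal positive charge on N6 and a formal negative charge on O9. The thioaldehyde `CC[CH:7]=[S:8]` ends in S8, which is double-bonded to C7. The product `CC[C@H:7]1[O:9][N:6]=[C:3](Br)[S:8]1` is a neutral five-membered ring that runs C7, O9, N6, C3, S8 and back to C7. C3-S8 and O9-C7 are the new bonds on this side. C3-N6 drops to a double bond within the ring, and S8-C7 drops to a single bond. C7 is a stereocentre in the product, drawn as one configuration.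

A reaction energy is the difference between the separate, relaxed molecules of the two sides; the comparison is of electronic energies in the gas phase; both levels are run on one set of geometries, from B3LYP-D3(BJ)/def2-SVP. This step's reaction energy is -48.4 kcal/mol at B3LYP-D3(BJ)/def2-SVP and -55.9 kcal/mol at ωB97M-V/def2-TZVP: a shift of -7.5 kcal/mol. Within the class, over 71 counted steps, shifts run from -9.4 kcal/mol to -6.5 kcal/mol in eight cases of ten, with a median of -7.5 kcal/mol; this step, one of those counted, lies inside that span. Given a further step of the class, its reaction energy at B3LYP-D3(BJ)/def2-SVP less 7.5 kcal/mol stands for the one at ωB97M-V/def2-TZVP, allowing 1.9 kcal/mol, that span's farthest reach from its median; the margin tells how well the one level can stand in for the other in this class, not how accurate either is. Worked on this step, -48.4 kcal/mol less 7.5 kcal/mol makes -55.9 kcal/mol: the value at ωB97M-V/def2-TZVP, to the tenth.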